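I begin at the reactant end, with every bond still as drawn on the left. The step is `COC/[CH:4]=[N+:2]1/CCC(=O)[N-:1]1.[CH2:8]=[O:5]>>COC[C@H:4]1[N:2]2CCC(=O)[N:1]2[CH2:8][O:5]1`. The step drawn here, read from left to right, is a 1,3-dipolar cycloaddition of an azomethine imine to a carbonyl group.

I read the left side. One partner holds a five-membered ring with two adjacent nitrogens, a carbonyl group and two methylene groups. N1 carries the negative charge and stands next to the carbonyl carbon. N2 carries the positive charge and has a double bond out of the ring to C4. C4 bears one hydrogen and the methoxymethyl group. The other partner is a carbonyl compound with two hydrogens on C8 and a double bond from C8 to O5.

Now the right side. Two bonds form: C4-O5 and N1-C8. C4-N2 drops to a single bond. O5-C8 drops to a single bond. The new ring runs through C4, N2, N1, C8 and O5. The product holds two five-membered rings that share both nitrogens. N1 and N2 carry no formal charge on the right side. N2 ends up with three single bonds. The ring carbonyl group stands the same on both sides. That settles the bookkeeping.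

Next I need energies and bond orders, and I fix their terms. For energies, unless something else is named, barriers are counted from the complex of the two partners and given in electronic energy, in the gas phase, at B3LYP-D3(BJ)/def2-SVP. For bonds, the bond orders are of Wiberg's kind, in the IAO basis.

I turn to C4-O5 and N1-C8: 26% of the way along the stretch of the path in which the bonds change, the electronic energy at B3LYP-D3(BJ)/def2-SVP in the gas phase lies 5.3 kcal/mol above the complex of the two partners; C4-O5 measures 2.31 Å (bond order 0.11), N1-C8 measures 2.17 Å (0.25).

Where does the transition state lie? 52% of the stretch of the path in which the bonds change lies before the transition state.

How high is the barrier? The calculation finds a barrier of 9.7 kcal/mol in electronic energy above the complex of the two partners at B3LYP-D3(BJ)/def2-SVP in the gas phase. Beside it stands a barrier of 9.2 kcal/mol in electronic energy above the complex of the two partners at ωB97M-V/def2-TZVP//B3LYP-D3(BJ)/def2-SVP in the gas phase.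

How far have the two forming bonds come at the transition state? At the transition state the two forming bonds stand, on average, at 40% of their change in bond order; under 40% counts as early and over 60% as late, so it is central; the per cent of the stretch measures something else, the place on the way. The path runs in one stage.

I return to C4-O5 and N1-C8: 97% of the way along the stretch of the path in which the bonds change, the electronic energy at B3LYP-D3(BJ)/def2-SVP in the gas phase lies 12.1 kcal/mol below the complex of the two partners; C4-O5 measures 1.47 Å (bond order 0.89), N1-C8 measures 1.51 Å (0.92).

The point at 97% of that stretch is not the path's end: its energy stands 5.8 kcal/mol above the minimum at the product end of the path. The calculation gives a reaction energy that comes to -17.9 kcal/mol in electronic energy between the minima at the two ends of the path at B3LYP-D3(BJ)/def2-SVP in the gas phase.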